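`C[c:7]1[cH:5][cH:6]c(=O)o[cH:4]1.CC(C)(C)[C:2]#[CH:9]>>CC(C)(C)[C:2]1=[CH:9][C@@H:6]2C(=O)O[C@H:4]1[C:7](C)=[CH:5]2`

`C[c:7]1[cH:5][cH:6]c(=O)o[cH:4]1.C1CC1[C:2]#[CH:9]>>C[C:7]1=[CH:5][C@@H:6]2C(=O)O[C@H:4]1[C:2](C1CC1)=[CH:9]2`

Read from left to right, both reactions drawn here are of one class: each is a Diels-Alder reaction of a 2-pyrone with an alkyne.

The one change between the two structures is the group on C2 of the alkyne: a tert-butyl group in the tert-butyl member, a cyclopropyl group in the cyclopropyl member. C2 is a reacting atom, one end of a forming bond, and the group sits directly on it. The other partner is the same molecule in both reactions: a pyrone, a six-membered cyclic ester with a ring oxygen, a ring carbonyl group and a methyl group. In it, C4 stands next to the ring oxygen, C6 stands next to the carbonyl carbon, and the methyl group sits on C7, which is bonded to C4 and C5. The alkyne is terminal: C9 carries a hydrogen and is triply bonded to C2. Two bonds form, C6-C9 and C4-C2, and no bond breaks as drawn. C5-C7 rises to a double bond, C6-C5 and C7-C4 drop to single bonds, and C9-C2 becomes a double bond. Each product is a bicyclic lactone with C6 and C4 as its bridgeheads. Three bridges join them: C5 and C7, C9 and C2, and the ester unit of the ring.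

At 1.0 kcal/mol or less a gap counts as too close to call; either member's barrier starts from the separated molecules; both levels use one set of geometries, optimised at B3LYP-D3(BJ)/def2-SVP; the barriers are given in electronic energy, in the gas phase.

At B3LYP/def2-SVP the barrier is 30.8 kcal/mol for the tert-butyl member and 28.8 kcal/mol for the cyclopropyl member; between the two lies a gap of 2.0 kcal/mol, the cyclopropyl member being the lower.

At B3LYP-D3(BJ)/def2-SVP, the tert-butyl member has a barrier of 19.7 kcal/mol and the cyclopropyl member one of 19.7 kcal/mol: the two are the same to the tenth, too close to call.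

Between B3LYP/def2-SVP and B3LYP-D3(BJ)/def2-SVP the two barriers move by -11.1 kcal/mol (the tert-butyl member) and -9.1 kcal/mol (the cyclopropyl member): the gap (the cyclopropyl member's barrier less the tert-butyl member's) goes from -2.0 kcal/mol to 0.0 kcal/mol and so moves by 2.0 kcal/mol.

Across 533 counted pairs of 315 reactions in this class, by size, the median move is 9.3 kcal/mol for a barrier and 0.9 kcal/mol for a gap, and eight gaps of ten move by 2.0 kcal/mol or less; of the 329 pairs whose gap is called at B3LYP/def2-SVP, the order at B3LYP-D3(BJ)/def2-SVP is the same in 238, the reverse in 6 and too close to call in 85; this pair is one of those counted.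

Should a further pair of this class come up, what the gap is at B3LYP/def2-SVP serves as the estimate at B3LYP-D3(BJ)/def2-SVP, and eight of ten stay within 2.0 kcal/mol of that; the barriers themselves move at least twice as far: 9.3 kcal/mol in the median against 0.9 kcal/mol; these numbers are on the change of level alone, not on how true either level is.

With 2.0 kcal/mol, the move of this pair's gap lies within the allowance of 2.0 kcal/mol; and the order that is called at B3LYP/def2-SVP cannot be called at B3LYP-D3(BJ)/def2-SVP.

How often such an estimate holds was counted on some computed cases of the class; for further cases it may hold less often.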